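`C[N-:8][N+:2]#[C:7]C1CCC1.C1C[C:9](=[O:1])C1`

Notes on this one, for later. Five reacting atoms make up the ring in which the bonds change: C7, N2, N8, C9 and O1, in that order round the ring. Drawn out, the reaction is `C[N-:8][N+:2]#[C:7]C1CCC1.C1C[C:9](=[O:1])C1>>C[N:8]1[N:2]=[C:7](C2CCC2)[O:1][C:9]12CCC2`. As drawn, from left to right, this step is a 1,3-dipolar cycloaddition of a nitrile imine to a carbonyl group.

Start with `C[N-:8][N+:2]#[C:7]C1CCC1`. C7 carries the cyclobutyl group and is drawn with a triple bond to N2. N2 holds the formal plus charge. N8 holds the formal minus charge and the methyl group. The other molecule, `C1C[C:9](=[O:1])C1`, is cyclobutanone, a ketone with a four-membered ring. Its carbonyl carbon is C9 and its oxygen is O1.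

Now the right-hand side, `C[N:8]1[N:2]=[C:7](C2CCC2)[O:1][C:9]12CCC2`. Going round the new ring: N8 is joined to N2 and to C9, N2 to C7 by a double bond, C7 to O1, and O1 to C9. C9 belongs to both the new ring and the cyclobutane ring. The formal charges on N2 and N8 are gone on this side.

Two bonds form: C7-O1 and N8-C9. C7-N2 is drawn triple on the left and double on the right. O1-C9 is drawn double on the left and single on the right. N8-N2 is drawn single on both sides. The cyclobutyl group on C7, the cyclobutane ring at C9 and the methyl group on N8 take part in no drawn bond change. The labels pair C7 with O1 and N8 with C9, and that pairing is the one to keep in mind for everything below.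

Conventions for the numbers: unless something else is named, barriers are counted from the complex of the two partners and given in electronic energy, in the gas phase, at B3LYP-D3(BJ)/def2-SVP. For the bond changes, bond orders are Wiberg bond orders in the IAO basis. The path has a single stage.

Where on that path does the transition state lie? The transition state is reached at 43% of the stretch of the path in which the bonds change. Look at C7-O1 and N8-C9 at that spot: once 43% of the stretch of the path in which the bonds change lies behind, the electronic energy at B3LYP-D3(BJ)/def2-SVP in the gas phase has come to 11.0 kcal/mol above the complex of the two partners; C7-O1 measures 2.13 Å (bond order 0.21), N8-C9 measures 2.12 Å (0.34).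

How high is the barrier for this step? The calculation gives a barrier of 11.0 kcal/mol at B3LYP-D3(BJ)/def2-SVP in the gas phase, in electronic energy, above the complex of the two partners. Right beside it goes a barrier of 10.8 kcal/mol at ωB97M-V/def2-TZVP//B3LYP-D3(BJ)/def2-SVP in the gas phase, in electronic energy, above the complex of the two partners.

How far have the two forming bonds come at the saddle point? The two forming bonds have made 27% of their change in bond order at the transition state, on average: by that measure (under 40% early, over 60% late) it is early; where it lies on the way, in per cent of the stretch, is another measure.

Where do C7-O1 and N8-C9 stand past the saddle point? Once 76% of the stretch of the path in which the bonds change lies behind, the electronic energy at B3LYP-D3(BJ)/def2-SVP in the gas phase has come to 6.7 kcal/mol below the complex of the two partners; C7-O1 measures 1.72 Å (bond order 0.69), N8-C9 measures 1.78 Å (0.73). From the point at 76% of that stretch the energy has 34.0 kcal/mol yet to fall to the minimum at the product end of the path. In the calculation the step has a reaction energy of -40.7 kcal/mol at B3LYP-D3(BJ)/def2-SVP in the gas phase, in electronic energy, between the minima at the two ends of the path.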